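What the forecaster had in hand was limited: the structures, the bonds that change, the level, the medium and what was asked. It saw no number of the calculation. The reaction as drawn is `[CH3:8][OH:6].FC[CH:1]=[O:5]>>[CH2:8]=[O:6].FC[CH2:1][OH:5]`. As drawn, from left to right, this step is an uncatalysed transfer of two hydrogens from an alcohol to a carbonyl group. Partner A is `[CH3:8][OH:6]`, which bears H6, O6, H8 and C8, and partner B is `[O:5]=[CH:1]CF`, which bears C1 and O5. In partner A, C8 bears H8 and O6 bears H6; in partner B, C1 is doubly bonded to O5 and bears the fluoromethyl group. Drawn this way, H8-C8 and O6-H6 break, H8-C1 and H6-O5 form, C8-O6 rises to a double bond and C1-O5 drops to a single bond.

The forecaster reasoned that this step would be hard. It reasoned that H8 would have to move as a hydride between two carbons that were both nearly neutral. It argued that the shift of H6 between the two oxygens would do little to stabilize the partly formed hydride. It expected the fluoromethyl group to make C1 a better acceptor of the hydride and O5 a worse acceptor of the proton. It judged that the net help would be small. The forecaster assumed that forming a cyclic arrangement from two separated molecules would add an entropic penalty. It concluded that the free-energy barrier should reflect all of these costs. The forecaster reasoned that the step would be close to thermoneutral. It concluded that the transition state should be central. It pictured H8 roughly midway between C8 and C1, with H8-C8 clearly stretched. It expected O6-H6 to be only modestly lengthened, with the transfer of H6 trailing that of H8.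

Energies are given in free energy (harmonic, 1 atm) at ωB97X-D/def2-SVP//B3LYP-D3(BJ)/def2-SVP in the gas phase, unless something else is named, and a barrier is counted from the separated molecules. In the calculation, the path runs in one stage, and the saddle point on it has a single imaginary frequency of 1472i cm-1. The energy of that point can be split into what each partner pays for its distortion and what their interaction returns. The 47.6 kcal/mol of electronic energy to distort partner A, the 14.9 kcal/mol of electronic energy to distort partner B and the electronic interaction energy of -42.9 kcal/mol between them add up to the barrier of 19.6 kcal/mol in electronic energy above the separated molecules at B3LYP-D3(BJ)/def2-SVP in the gas phase. For the free energy, the calculation arrives at a barrier in free energy (harmonic, 1 atm) above the separated molecules at ωB97X-D/def2-SVP//B3LYP-D3(BJ)/def2-SVP in the gas phase that comes to 33.5 kcal/mol. The blind forecast of 45.0 kcal/mol for the barrier in free energy (harmonic, 1 atm) above the separated molecules at ωB97X-D/def2-SVP//B3LYP-D3(BJ)/def2-SVP in the gas phase came out 11.5 kcal/mol too high. Between the two sides of the step stands a 1.9 kcal/mol reaction energy in free energy (harmonic, 1 atm) between the separate, relaxed molecules of the two sides at ωB97X-D/def2-SVP//B3LYP-D3(BJ)/def2-SVP in the gas phase.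

The geometry comes next. The optimised structures have H8-C8 measuring 1.11 Å at the reactant end of the path and H8-C8 measuring 1.35 Å at the transition state. The forecast of 1.38 Å for H8-C8 came out 0.03 Å too long, which counts as a hit. On the oxygen side, the path has O6-H6 measuring 0.97 Å at the reactant end of the path and O6-H6 measuring 1.19 Å at the transition state. The forecast of 1.14 Å for O6-H6 came out 0.05 Å too short, which counts as a hit. The bonds being made appear in the saddle-point structure with H8-C1 measuring 1.34 Å and H6-O5 measuring 1.19 Å. The far end of the path has H8-C1 measuring 1.11 Å at the product end of the path and H6-O5 measuring 0.97 Å.

Charges are IAO charges and bond orders are Wiberg bond orders in the IAO basis, at B3LYP-D3(BJ)/def2-SVP. For the two bonds being broken, the bond order of H8-C8 at the transition state, 0.47, and that of O6-H6, 0.43, are about the same. For the two being made, the bond order of H8-C1 at the transition state, 0.46, and that of H6-O5, 0.44, are about the same. The two carbon-oxygen bonds show a C8-O6 bond order of 1.35 at the transition state and a C1-O5 bond order of 1.31. Along the path H8-C8 and O6-H6 change together. On average the four forming and breaking bonds stand at 50% of their change in bond order at the transition state, and at the transition state, H8-C1, H6-O5, H8-C8 and O6-H6 are about equally far along. On the position of the saddle point, the blind forecast that the transition state would be central holds: the saddle point is central.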